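`C[C:6](=O)[OH:7].C/[CH:3]=[CH:4]/N`

Bonds to make and break, by the labels C6, O7, C3 and C4: `C[C:6](=O)[OH:7].C/[CH:3]=[CH:4]/N>>C[C:6](=O)[CH:3](C)[CH:4](N)[OH:7]`. A carbon-carbon bond forms, a carbon-oxygen bond forms, a carbon-oxygen bond breaks and a carbon-carbon double bond becomes a single bond: this pattern the step shares with the other members of its class, steps that start from two molecules, all from a public data set, all recomputed at one level. In the steps of one class the same bonds change and the same ones share an atom; the members have at most 10 non-hydrogen atoms. One molecule is acetic acid. Its carboxyl carbon C6 bears a methyl group and a doubly bonded oxygen as well as the hydroxyl oxygen O7, and O7 bears one hydrogen. The other molecule is an enamine, a chain of three carbons drawn trans about the double bond between C3 and C4. C3, one alkene carbon, bears the methyl group and one hydrogen. C4, the other alkene carbon, bears the amino group directly on it and one hydrogen. Between these two molecules C6-C3 forms, O7-C4 forms, C6-O7 is lost, and C4-C3 drops to a single bond. At the saddle point the reacting atoms C6, C3, C4 and O7 make up a ring of four atoms. New in the product is a ketone: C6 now bears its methyl group, the doubly bonded oxygen and C3. C3 now bears that acetyl unit, its methyl group, C4 and one hydrogen. C4 is now a hemiaminal carbon, bearing the hydroxyl group of O7, the amino group, C3 and one hydrogen. One level throughout, B3LYP-D3(BJ)/def2-SVP, geometries and harmonic frequencies included; 298.15 K, ideal gases at 1 atm each; in this class two molecules meet at the saddle point; each barrier is taken from the separated molecules. The Gibbs free energy of activation is the electronic barrier plus the changes in zero-point energy and thermal enthalpy, plus the entropy term, which is minus the temperature times the change in entropy. In electronic energy the barrier is 38.1 kcal/mol, in free energy 52.5 kcal/mol: this step's correction comes to +14.4 kcal/mol. Taken alone the entropy term amounts to +14.3 kcal/mol; joining two freely moving molecules into one unit at the saddle point trades translation and rotation for vibration. 170 steps of the class are counted: their median correction is +12.6 kcal/mol, and four of five run from +9.8 kcal/mol to +14.2 kcal/mol; this step's correction lies over that range. With 12.6 kcal/mol added, the electronic barrier met the barrier in free energy within 2.8 kcal/mol in at least four of five counted steps; the same serves for a further step of the class. The rule's answer for this step is 50.7 kcal/mol, the calculated barrier 52.5 kcal/mol; they part by 1.8 kcal/mol: inside the margin; the margin is the greater distance from the median to an end of the range, so a step past the end nearer the median may still fall inside it.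

How often such an estimate holds was counted on some computed cases of the class; for further cases it may hold less often.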